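`[RhH:1]<-1(<-[CH2:2]=[CH:4]1C[C@@]1(C[C@H](O)C(C)(C)O)C(C=C2C(=C1)OCO2)=O)(<-[P](C(C)C)(C(C)C)C(C)C)(<-[C-]#[O+])<-[C-]#[O+]`

How high is the barrier for carrying H1 from the metal onto the alkene? We turn to the drawing: `[RhH:1]<-1(<-[CH2:2]=[CH:4]1C[C@@]1(C[C@H](O)C(C)(C)O)C(C=C2C(=C1)OCO2)=O)(<-[P](C(C)C)(C(C)C)C(C)C)(<-[C-]#[O+])<-[C-]#[O+]>>[Rh:1]([C@@H:4]([CH3:2])C[C@@]1(C[C@H](O)C(O)(C)C)C(=O)C=C2C(OCO2)=C1)(<-[P](C(C)C)(C(C)C)C(C)C)(<-[C-]#[O+])<-[C-]#[O+]` The source of geometries and energies is OrbMol v2 (a neural network potential). An arrow shows a ligand atom that lends electrons to the metal, and neighbouring carbons with arrows are held side-on as one unit. In the starting complex Rh1 carries triisopropylphosphine and two carbon monoxide ligands. We read C2 as the terminal alkene carbon, and C4 carries a methylene link to a quaternary carbon of a six-membered ring ketone, which is fused to a five-membered dioxole ring. As drawn, the step is an insertion of an alkene into a rhodium-hydrogen bond that gives the branched alkyl. In the drawing C2-H1 forms while Rh1-H1 and Rh1-C2 break. This is a single step of the cycle, from a complex taken as already formed. The alkene starts turned across the bond from Rh1 to H1 and must line up on the way. One arrangement of the ligands was computed.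

The forecaster had a note on the starting form, the drawing and the kind of step, and no number. The forecaster reasoned that the alkene first had to turn until C2 pointed towards H1, and that this cost belonged inside the barrier, as energies were counted from the unrotated minimum. The carbon monoxide ligands, pulling electron density from the metal, seemed to leave the hydride less hydridic and the alkene weakly held. The product alkyl looked electron-poor at the metal, which suggested a step not strongly driven and a saddle point fairly late along the hydrogen transfer, with the metal still holding the hydrogen. Placing the metal on the substituted carbon C4, with its bulky chain, appeared to crowd the large phosphine and to add somewhat to the barrier. The hydroxyl groups and the dienone looked too remote to help much. The forecaster settled on a moderate barrier, with the bond from Rh1 to H1 stretched only a little and the distance from C2 to H1 still long.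

Now we take up the calculation. OrbMol v2 was fitted to ωB97M-V/def2-TZVPD, and a small network taught at that level on similar steps corrected the electronic energies. Zero-point energy is left out of the electronic energies, while a hydrogen moves in this step. Counting starts at the first minimum, with gas-phase electronic energy. The step climbs to a saddle point 14.7 kcal/mol above the start. A single initial conformer lies behind the barrier. The guess for the barrier, 13.0 kcal/mol, lay 1.7 kcal/mol too low. End minus start is 0.6 kcal/mol, too little to call one the lower.

We now follow the atoms that move. Rh1-C2 reads 2.25 Å at the transition state, and at the transition state Rh1-C4 measures 2.14 Å. C4-C2 passes from 1.39 Å through 1.43 Å in the transition state to 1.54 Å. The angle C4-Rh1-H1 measures 76° at the saddle, and at the transition state the angle Rh1-H1-C2 comes to 89°. Before the step Rh1-H1 is 1.56 Å, at the saddle point 1.62 Å. The guess for Rh1-H1 in the transition state, 1.63 Å, was 0.01 Å too long. C2-H1 is 1.58 Å at the saddle and 1.09 Å after the step. The forecast of 1.68 Å for C2-H1 at the saddle was 0.10 Å too long.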